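On seeing the reaction `c1(n(Cc2ccc(cc2)-c2c(C(=O)O)cccc2)c([c:7]([Cl:9])n1)CN)CCCC.[NH:6]1CCCC1>>c1(c(C(=O)O)cccc1)-c1ccc(Cn2c(CCCC)n[c:7](c2CN)[NH+:6]2CCCC2)cc1.[Cl-:9]`, the forecaster thought of charge before anything else. The step is an attack of a neutral amine on a chlorine-bearing heteroaryl carbon. The substrate bears chlorine on C7 of a five-membered ring that holds two nitrogens, and the pyrrolidine brings N6 with its hydrogen. Two bonds change: C7-N6 forms and C7-Cl9 breaks. In the product N6 carries a positive charge, and chlorine stands apart as chloride.

The forecaster reasoned that no base would be there to remove the proton. It concluded that the step would give an ammonium and chloride ion pair. The forecaster thought that only the molecule itself could stabilise this separation of charge in the gas phase. It judged the imidazole ring to be a poor electrophile. The forecaster reasoned that the alkylated ring nitrogen would donate into the ring. It assumed that the butyl and aminomethyl groups would add no activation. The neighbouring ring nitrogen was thought to offer the only real help, by taking up some negative charge. The forecaster expected that charge to find no good home in the ring and to pass largely onto the departing chlorine. The transition state should therefore be late and strongly zwitterionic, with the carbon-chlorine stretch well advanced. The forming bond to nitrogen should come close to a stretched bond to a cationic nitrogen. The forecaster thought that weak contacts to the leaving chloride could help somewhat. It concluded that these contacts would offset neither the disruption of the ring nor the charge separation, so the step should be costly.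

Both geometries and energies were taken from the neural network potential OrbMol v2. Energies are gas-phase electronic energy, measured from the partners' complex, where nothing else is named. The calculation yields a 38.6 kcal/mol barrier. The blind forecast of 43.0 kcal/mol for the barrier lies 4.4 kcal/mol over the calculated value. For the step as a whole, the computed value is a reaction energy of -19.7 kcal/mol, from start to end of the path, where the products stay together as an ion pair. The path was followed from a single initial conformer.

The geometry comes next. Bond orders (Wiberg) and charges come from GFN2-xTB. The computed saddle point shows a C7-Cl9 bond order of 0.65 at the saddle and a C7-N6 bond order of 0.49. For the bond to chlorine, the reactant side shows C7-Cl9 measuring 1.72 Å at the start of the path, and the saddle point shows C7-Cl9 measuring 2.00 Å in the transition structure. The guess of 2.40 Å for C7-Cl9 is 0.40 Å longer than the calculated value. For the bond to nitrogen, the product side shows C7-N6 of length 1.44 Å at the path's product end, and the saddle point shows C7-N6 measuring 1.81 Å at the saddle. The forecast of 1.72 Å for C7-N6 is 0.09 Å shorter than the calculated value. The potential imitates ωB97M-V in def2-TZVPD. A fit to DFT on like steps lowered the energy of the saddle point by three tenths of a kcal/mol.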